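Two methyl ester groups on one ring carbon, a pyridine ring on the ring nitrogen, a methylene as the third ring member: that is what stands at the reacting atoms in `COC(=O)[C:7]1(C(=O)OC)[CH2:6][N:4]1c1ccncc1>>COC(=O)[C-:7](C(=O)OC)[N+:4](c1ccncc1)=[CH2:6]`. As drawn, from left to right, this step is a ring opening of an aziridine to an azomethine ylide.

Notes for later, reactant side. The ring is three-membered, with one nitrogen and two carbons. Going through the labels: N4 is the ring nitrogen, C6 the methylene carbon, C7 the quaternary carbon. C7 carries both ester groups, each joined to it through its carbonyl carbon and each ending in a methoxy group. C6 carries two hydrogens and its two ring bonds, and nothing else. N4 has three single bonds as drawn, two inside the ring and one to the pyridine ring. That pyridine ring is attached through the carbon opposite its own nitrogen, and the pyridine nitrogen stays outside the reacting atoms.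

Now the changes. C7-C6 breaks, and this is the one bond lost in the step. N4-C6 rises to a double bond. The third side of the ring, from the nitrogen to the diester carbon, is drawn single on both sides of the arrow, and the chain of atoms now runs from C6 through N4 to C7. New in the product: N4 bears a formal positive charge and the double bond to the methylene end, and C7 bears a formal negative charge along with its two ester groups. The net charge is zero on both sides of the arrow.

Gas phase, electronic energies, barriers from the reactant at its lowest located minimum; the geometries come from B3LYP-D3(BJ)/def2-SVP. At B3LYP-D3(BJ)/def2-SVP this step's barrier is 29.4 kcal/mol, at B3LYP-D3(BJ)/def2-TZVP 29.0 kcal/mol: a move by -0.4 kcal/mol. Of its class 57 steps are computed alike: for them that move has a median of +0.6 kcal/mol, and eight of ten lie between 0.0 kcal/mol and +0.6 kcal/mol: this step lies under the lower end of that span. What to allow for on a next step of this class computed alike: 0.6 kcal/mol around the barrier at B3LYP-D3(BJ)/def2-SVP with the class's median added, as in eight of ten or more of these steps. Tried on this step: 30.0 kcal/mol expected, 29.0 kcal/mol found at B3LYP-D3(BJ)/def2-TZVP: off by 1.0 kcal/mol, outside the allowance.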